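`N#Cc1cccc([C:6]#[N+:2][N-:9][CH:8]=[CH2:4])c1`

A: C6 carries the aryl ring with its cyano group at the meta position, and it is triply bonded to N2. N2 is joined to N9, and N9 bears a vinyl group whose inner carbon is C8 and whose methylene end is C4. The step as drawn is `N#Cc1cccc([C:6]#[N+:2][N-:9][CH:8]=[CH2:4])c1>>N#Cc1cccc([C:6]2=[N:2][N:9]=[CH:8][CH2:4]2)c1`.

B: What has to change?

A: C6-C4 forms, and a five-membered ring closes through C6, N2, N9, C8 and C4. In the same step C6-N2 drops from a triple to a double bond, N9-C8 rises to a double bond and C8-C4 drops to a single bond.

B: Name it.

A: The step drawn here, read from left to right, is a 1,5-electrocyclisation of an N-vinyl nitrile imine.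

B: How far has the new bond come at the saddle point?

A: By bond order is meant the Wiberg bond order in the IAO basis, by charge the IAO charge, at B3LYP-D3(BJ)/def2-SVP. The optimised structure has C6-C4 at 2.40 Å at the transition state, with a C6-C4 bond order of 0.33. The closed ring has C6-C4 at 1.51 Å at the product end of the path. In terms of progress, C6-C4 has made 28% of its change in bond order at the transition state.

B: And the bonds around the ring at that point?

A: On the vinyl side there are an N9-C8 bond order of 1.35 and a C8-C4 bond order of 1.56. On the nitrogen side there are a C6-N2 bond order of 1.98 and an N9-N2 bond order of 1.36.

B: Does charge move between the two ends of the new bond on the way up?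

A: For the aryl-bearing carbon, the calculation places a charge of 0.05 e on C6 at the reactant end of the path beside a charge of 0.04 e on C6 at the transition state. For the methylene end, it places a charge of -0.36 e on C4 at the reactant end of the path beside a charge of -0.36 e on C4 at the transition state.

B: Where does the saddle point lie between the two ends, and does the path break into parts?

A: This is an early transition state. Over the whole path, along the path the bonds change in one stage.

B: How high is the climb?

A: What follows is electronic energy with zero-point energy at ωB97M-V/def2-TZVP on geometries from B3LYP-D3(BJ)/def2-SVP in the gas phase wherever nothing else is named, with each barrier counted from the minimum at the reactant end of the path. The calculation gives a 12.5 kcal/mol barrier in electronic energy with zero-point energy above the minimum at the reactant end of the path at ωB97M-V/def2-TZVP//B3LYP-D3(BJ)/def2-SVP in the gas phase.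

B: Where does the step end?

A: Next comes a reaction energy in electronic energy with zero-point energy between the minima at the two ends of the path at ωB97M-V/def2-TZVP//B3LYP-D3(BJ)/def2-SVP in the gas phase that comes to -49.9 kcal/mol.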